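Question: for the ring opening `[H]/[N:7]=[c:8]1/[cH:1][c:5]1[NH2:3]>>[NH:7]=[C:8]=[CH:1][C-:5]=[NH2+:3]`, how high is the barrier, and how does the number depend on the level at which the energy is evaluated?

Answer: the bonds change within a ring of three reacting atoms at the saddle point, made up of C1, C5 and C8. In the reactant `[H]/[N:7]=[c:8]1/[cH:1][c:5]1[NH2:3]` these three carbons are bonded to one another. C5 carries the amino nitrogen N3, C8 carries the imine nitrogen N7, and C1 carries a hydrogen. In the product `[NH:7]=[C:8]=[CH:1][C-:5]=[NH2+:3]` the same atoms stand in an open chain that runs from N7 through C8, C1 and C5 to N3. Only one bond has to break, C5-C8, and no bond forms. The drawn product places a negative formal charge on C5 and a positive one on N3, while the drawn reactant has no formal charges. In the drawn product C8 holds two double bonds, one to N7 and one to C1, while C1-C5 ends as a single bond and N3-C5 has gone from single to double.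

The saddle point and the minima on both sides of it were optimised at B3LYP-D3(BJ)/def2-SVP in the gas phase; each further level is a single point on those structures. Two things are open. How high is the climb to the saddle point at the level of the geometries? What do the two other levels give for the same climb?

A convention comes before any energy: what follows is electronic energy at B3LYP-D3(BJ)/def2-SVP in the gas phase wherever nothing else is named, with each barrier counted from the minimum at the reactant end of the path. For the opening of the ring the calculation finds a barrier in electronic energy above the minimum at the reactant end of the path at B3LYP-D3(BJ)/def2-SVP in the gas phase that comes to 19.1 kcal/mol. The product minimum lies at a reaction energy of 9.3 kcal/mol in electronic energy between the minima at the two ends of the path at B3LYP-D3(BJ)/def2-SVP in the gas phase.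

Next comes the level with the same name minus its dispersion term. Here the single points give a barrier in electronic energy above the minimum at the reactant end of the path at B3LYP/def2-SVP//B3LYP-D3(BJ)/def2-SVP in the gas phase that comes to 18.9 kcal/mol, along with a reaction energy of 9.1 kcal/mol in electronic energy between the minima at the two ends of the path at B3LYP/def2-SVP//B3LYP-D3(BJ)/def2-SVP in the gas phase. As for the shift, going from B3LYP-D3(BJ)/def2-SVP to B3LYP/def2-SVP//B3LYP-D3(BJ)/def2-SVP, in electronic energy in the gas phase, moves the barrier, counted from the minimum at the reactant end of the path, by 0.2 kcal/mol, which counts as about the same.

The remaining level differs in both parts of its name. Its single points yield a barrier in electronic energy above the minimum at the reactant end of the path at M06-2X/def2-TZVP//B3LYP-D3(BJ)/def2-SVP in the gas phase that comes to 23.7 kcal/mol, and between the two ends of the path they yield a reaction energy of 12.9 kcal/mol in electronic energy between the minima at the two ends of the path at M06-2X/def2-TZVP//B3LYP-D3(BJ)/def2-SVP in the gas phase. Set against the level of the geometries, going from B3LYP-D3(BJ)/def2-SVP to M06-2X/def2-TZVP//B3LYP-D3(BJ)/def2-SVP, in electronic energy in the gas phase, raises the barrier, counted from the minimum at the reactant end of the path, by 4.5 kcal/mol.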